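The bonds at stake in `N#C[C:7]1(C#N)[CH2:8][N:9]1c1ccc(C=O)cc1>>N#C[C-:7](C#N)[N+:9](c1ccc(C=O)cc1)=[CH2:8]` are C7-C8, which breaks, and N9-C8, which rises to a double bond. The step drawn here, read from left to right, is a ring opening of an aziridine to an azomethine ylide. The reactant, `N#C[C:7]1(C#N)[CH2:8][N:9]1c1ccc(C=O)cc1`, contains a three-membered ring made up of C7, C8 and N9, and each of these ring atoms carries something different. C7 holds no hydrogen: beside its two ring bonds it bears two cyano groups, each attached through its carbon. C8 is the methylene carbon of the ring, with two hydrogens, and its only other neighbours are C7 and N9. N9 has one substituent outside the ring, a benzene ring attached directly through one of its carbons. That benzene ring bears a formyl group at the position para to N9 and has hydrogens at its other positions. Reactant and product are isomers, with the same atoms on both sides of the arrow. Across the arrow, C7 stays bonded to N9, the cyano groups stay on C7, and the aryl group stays on N9. The product, `[CH2:8]=[N+:9](c1ccc(C=O)cc1)[C-:7](C#N)C#N`, has an open chain in place of the three-membered ring, with N9 between C7 and C8. C8 is now a terminal methylene carbon doubly bonded to N9, N9 carries a formal positive charge, and C7 carries a formal negative charge beside its two cyano groups. The geometries come from B3LYP-D3(BJ)/def2-SVP; the barriers, electronic energies in the gas phase, count from the reactant at its lowest located minimum. +8.3 kcal/mol: by so much this step's barrier moves from B3LYP-D3(BJ)/def2-SVP, 24.8 kcal/mol, to ωB97M-V/def2-TZVP, 33.1 kcal/mol. The class's own record, 57 steps computed alike: a median move of +8.1 kcal/mol, eight of ten from +7.3 kcal/mol to +8.3 kcal/mol: this step lies at the upper edge of that span. A next step of this class computed alike: its barrier at B3LYP-D3(BJ)/def2-SVP plus the class's median, give or take 0.8 kcal/mol, is what to expect at ωB97M-V/def2-TZVP: it held in eight of ten or more of these steps. Held against this step: the sum, 32.9 kcal/mol, lies 0.2 kcal/mol from the barrier at ωB97M-V/def2-TZVP, 33.1 kcal/mol: inside the allowance.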